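The first thought on seeing `C[S:7]Cc1ccoc1.COC(=O)[CH2:1][Cl:3]>>COC(=O)[CH2:1][S@@+:7](C)Cc1ccoc1.[Cl-:3]` goes to two atoms: the sulfur S7 of a sulfide, and the carbon C1 that carries Cl3. S7 bears a methyl group and a methylene group that links it to a five-membered furan ring. C1 stands between the ester group and Cl3. The drawn equation has S7-C1 form and C1-Cl3 break in the same step, with Cl3 leaving as chloride and S7 ending with a positive formal charge.

The step drawn here, read from left to right, is a bimolecular alkylation of a sulfide by an alkyl halide to a sulfonium salt. To fix the names, partner A is `C[S:7]Cc1ccoc1`, which bears S7, and partner B is `COC(=O)[CH2:1][Cl:3]`, which bears C1 and Cl3.

The forecaster pictured S7 attacking C1 from the side opposite Cl3. The forecaster argued that the carbonyl group next to C1 would ease the transition state through conjugation. It reasoned that C1 would therefore be an unusually good site of attack. The furan ring was thought to be too remote from S7 to do more than withdraw mildly, and S7 should behave as a normal neutral nucleophile. Chloride was thought to be an adequate leaving group, though not an outstanding one. The forecaster reasoned that neutral partners ending as separated charges would build up charge at the transition state, and that the polar solvent model would strongly help it. The barrier above the complex should then fall somewhat below what a simple alkyl chloride would give with a sulfide. The forecaster argued that a large, soft sulfur would keep a long partial bond at the transition state. C1-Cl3 should be stretched clearly beyond its normal length. The forecaster concluded that the transition state would be central, neither clearly like the reactants nor clearly like the products.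

Now the calculation takes over, beginning with the path and its saddle point. The path runs in one stage. The saddle point has a single imaginary frequency of 417i cm-1. Of the stretching of the two forming and breaking bonds in the imaginary mode, S7-C1 makes up 48%, and of the stretching of the two forming and breaking bonds in the imaginary mode, C1-Cl3 makes up 52%.

The geometry of the bond to sulfur is the next question. The optimised structures have S7-C1 measuring 1.83 Å at the product end of the path and S7-C1 measuring 2.44 Å at the transition state. The forecast of 2.50 Å for S7-C1 was 0.06 Å too long, which counts as a hit.

On the side of the departing chlorine, the calculation starts from C1-Cl3 measuring 1.83 Å at the reactant end of the path and reaches C1-Cl3 measuring 2.35 Å at the transition state. The forecast of 2.30 Å for C1-Cl3 was 0.05 Å too short, which counts as a hit.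

Lengths alone leave open how far each bond has travelled, and the electronic structure of the saddle point speaks to that. Bond orders are Wiberg bond orders in the IAO basis and charges are IAO charges. The saddle point carries a bond order of 0.40 for S7-C1 at the transition state and a bond order of 0.43 for C1-Cl3. S7-C1 has made 41% of its change in bond order, and C1-Cl3 has made 55% of its change in bond order. The two forming and breaking bonds have made 48% of their change in bond order on average, with a synchronicity of 0.85 at the transition state. The blind forecast that the transition state would be central holds: the saddle point is central.

What of the charges on the three reacting atoms? The sulfur goes from a charge of 0.05 e on S7 at the reactant end of the path to a charge of 0.32 e on S7 at the transition state. The carbon goes from a charge of -0.25 e on C1 at the reactant end of the path to a charge of -0.19 e on C1 at the transition state. The chlorine goes from a charge of -0.13 e on Cl3 at the reactant end of the path to a charge of -0.59 e on Cl3 at the transition state. Counted over whole molecules, partner A has given up 0.40 e of charge at the transition state, and partner B has taken up 0.40 e of charge at the transition state.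

Energies come next, and their convention needs stating. Barriers are counted from the complex of the two partners; unless something else is named they are given in electronic energy, in a conductor-like polarizable continuum model of acetonitrile, at B3LYP-D3(BJ)/ma-def2-SVP (with p functions on hydrogen); the geometries were optimised in that medium too. Between the two ends of the path, the step has a -4.8 kcal/mol reaction energy in electronic energy between the minima at the two ends of the path at B3LYP-D3(BJ)/ma-def2-SVP (with p functions on hydrogen) in a conductor-like polarizable continuum model of acetonitrile.

Taking the saddle point apart into its two partners gives an energy budget for the climb. The electronic distortion energy of partner B at B3LYP-D3(BJ)/ma-def2-SVP (with p functions on hydrogen) in a conductor-like polarizable continuum model of acetonitrile, 26.9 kcal/mol, is larger than that of partner A, 0.4 kcal/mol. Against that cost stands an electronic interaction energy of -17.6 kcal/mol between the two distorted partners at the transition state at B3LYP-D3(BJ)/ma-def2-SVP (with p functions on hydrogen) in a conductor-like polarizable continuum model of acetonitrile.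

A comparison with the gas phase comes after that budget. Going from the gas phase to a conductor-like polarizable continuum model of acetonitrile at B3LYP-D3(BJ)/ma-def2-SVP (with p functions on hydrogen), both on the geometries optimised in a conductor-like polarizable continuum model of acetonitrile, in electronic energy, lowers the barrier, counted from the separated molecules, by 7.6 kcal/mol. For a second medium, going from the gas phase to a conductor-like polarizable continuum model of dichloromethane at B3LYP-D3(BJ)/ma-def2-SVP (with p functions on hydrogen), both on the geometries optimised in a conductor-like polarizable continuum model of acetonitrile, in electronic energy, lowers the barrier, counted from the separated molecules, by 6.7 kcal/mol. For a third, going from the gas phase to a conductor-like polarizable continuum model of water at B3LYP-D3(BJ)/ma-def2-SVP (with p functions on hydrogen), both on the geometries optimised in a conductor-like polarizable continuum model of acetonitrile, in electronic energy, lowers the barrier, counted from the separated molecules, by 7.8 kcal/mol.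

The height of the barrier above the complex remains, and several treatments of the same structures address it. One of them gives a barrier in electronic energy above the complex of the two partners at ωB97X-D/def2-TZVP//B3LYP-D3(BJ)/ma-def2-SVP (with p functions on hydrogen) in a conductor-like polarizable continuum model of acetonitrile that comes to 22.7 kcal/mol. Another gives a barrier in electronic energy above the complex of the two partners at M06-2X/def2-TZVP//B3LYP-D3(BJ)/ma-def2-SVP (with p functions on hydrogen) in a conductor-like polarizable continuum model of acetonitrile that comes to 22.2 kcal/mol. A third gives a barrier in electronic energy above the complex of the two partners at B3LYP-D3(BJ)/def2-TZVP//B3LYP-D3(BJ)/ma-def2-SVP (with p functions on hydrogen) in a conductor-like polarizable continuum model of acetonitrile that comes to 15.3 kcal/mol. The figure that closes the series is a barrier in electronic energy above the complex of the two partners at B3LYP-D3(BJ)/ma-def2-SVP (with p functions on hydrogen) in a conductor-like polarizable continuum model of acetonitrile that comes to 14.1 kcal/mol. The blind forecast of 17.0 kcal/mol for the barrier in electronic energy above the complex of the two partners at B3LYP-D3(BJ)/ma-def2-SVP (with p functions on hydrogen) in a conductor-like polarizable continuum model of acetonitrile was 2.9 kcal/mol too high.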